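Let us put the drawing on the board: `C[CH2:9][CH2:5][OH:6].N/[N:3]=[CH:8]\N>>[O:6]=[CH2:5].C[CH2:9][CH:8](N)[NH:3]N`. To the forecaster this looked at once like a group transfer of the retro-ene kind. The forecaster pictured H6 moving from O6 to N3, with C9 moving from C5 to C8 through a ring of six atoms.

Before we follow that thought, we name the players. Partner A is `C[CH2:9][CH2:5][OH:6]`, which bears C5, O6, H6 and C9, and partner B is `N/[CH:8]=[N:3]\N`, which bears N3 and C8. In the drawing C5 bears O6 and is joined to C9, H6 sits on O6, and N3 is double-bonded to C8. Four bonds are in play: C9-C8 forms, H6-N3 forms, C5-C9 breaks and O6-H6 breaks. In the same step C5-O6 rises to a double bond and C8-N3 drops to a single bond.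

The forecaster reasoned that moving a saturated carbon with its electron pair would demand a long, distorted carbon-carbon bond. It expected little of the stabilisation that a bridging hydrogen enjoys, and it expected a barrier above that of a simple hydrogen-transfer retro-ene. The forecaster judged that the nitrogen substituents should make C8 a poor acceptor for the incoming carbon, and that this should push the barrier up further. It reasoned that the new carbonyl bond should be the main driver of the step. It also reasoned that the overall trade of bonds should gain little, and that the step should be roughly thermoneutral to mildly endothermic. The forecaster concluded that the transition state should lie on the late side because the carbon migration should trail the hydrogen motion. The forecaster guessed a figure for the barrier and a length for each of the two bonds to H6.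

Now we turn to the calculation. What follows is electronic energy at ωB97M-V/def2-TZVP on geometries from B3LYP-D3(BJ)/def2-SVP in the gas phase wherever nothing else is named, with each barrier counted from the complex of the two partners. The calculation gives a 75.8 kcal/mol barrier in electronic energy above the complex of the two partners at ωB97M-V/def2-TZVP//B3LYP-D3(BJ)/def2-SVP in the gas phase. The blind forecast of 58.0 kcal/mol for the barrier in electronic energy above the complex of the two partners at ωB97M-V/def2-TZVP//B3LYP-D3(BJ)/def2-SVP in the gas phase lies 17.8 kcal/mol under the calculated value. The path as a whole comes with a reaction energy of 21.5 kcal/mol in electronic energy between the minima at the two ends of the path at ωB97M-V/def2-TZVP//B3LYP-D3(BJ)/def2-SVP in the gas phase.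

Next we put the hydrogen on the board. The optimised structure has an H6-N3 distance of 1.05 Å at the transition state, and the path ends with an H6-N3 distance of 1.02 Å at the product end of the path. The blind forecast of 1.25 Å for H6-N3 at the transition state is 0.20 Å longer than the calculated value. On the oxygen side we start from an O6-H6 distance of 0.98 Å at the reactant end of the path and arrive at an O6-H6 distance of 1.64 Å at the transition state. The forecast of 1.20 Å for O6-H6 is 0.44 Å shorter than the calculated value.

What about the carbon frame? Here we read a C5-C9 distance of 1.53 Å at the reactant end of the path and then a C5-C9 distance of 2.30 Å at the transition state. Across the ring stand a C9-C8 distance of 2.36 Å and then a C9-C8 distance of 1.55 Å at the product end of the path. The path has a single stage, and its saddle point carries a single imaginary frequency of 447i cm-1. Take the motion itself: of the stretching of the four forming and breaking bonds in the imaginary mode, C9-C8 makes up 43%, and of the stretching of the four forming and breaking bonds in the imaginary mode, H6-N3 makes up 2%.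

How far has each bond come? By bond order is meant the Wiberg bond order in the IAO basis, by charge the IAO charge, at B3LYP-D3(BJ)/def2-SVP. For the frontier orbitals, the gap from the HOMO of partner A to the LUMO of partner B at B3LYP-D3(BJ)/def2-SVP, 8.2 eV, is larger than the gap from the HOMO of partner B to the LUMO of partner A at B3LYP-D3(BJ)/def2-SVP, 6.8 eV. At the saddle point, partner A has taken up 0.25 e of charge at the transition state, and partner B has given up 0.25 e of charge at the transition state. At the oxygen we read -0.57 e on O6 at the reactant end of the path and -0.49 e on O6 at the transition state.

We go round the ring once more. The two bonds to H6 show a bond order of 0.76 for H6-N3 and a bond order of 0.13 for O6-H6. The two carbon contacts show a bond order of 0.33 for C9-C8 and a bond order of 0.34 for C5-C9. The ring's carbon-oxygen and carbon-nitrogen bonds show a bond order of 1.62 for C5-O6 and a bond order of 1.29 for C8-N3. On the hydrogen's side, H6-N3 stands at 84% of its change in bond order, and O6-H6 stands at 87% of its change in bond order. On the carbon side, C5-C9 stands at 66% of its change in bond order, and C9-C8 stands at 34% of its change in bond order. For the ring as a whole, the four forming and breaking bonds have made 67% of their change in bond order on average.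

That leaves the look of the transition state. The blind forecast that the transition state would be late holds: the transition state is late.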